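`C[C:1]1=[C:6](C2CCCC2)[CH2:3][CH:10]=[CH:9][CH2:8]1`

What separates the barrier of this step between two kinds of calculation, and what allowance does that give for a next step of its class? A methyl group on C1 and a cyclopentyl group on C6 sit next to the reacting ring atoms C8 and C3 in `C[C:1]1=[C:6](C2CCCC2)[CH2:3][CH:10]=[CH:9][CH2:8]1>>C[c:1]1[c:6](C2CCCC2)[cH:3][cH:10][cH:9][cH:8]1.[H][H]`. As drawn, from left to right, this step is a loss of dihydrogen from a cyclohexa-1,4-diene to an arene. The reactant `C[C:1]1=[C:6](C2CCCC2)[CH2:3][CH:10]=[CH:9][CH2:8]1` is a six-membered carbon ring running C1, C6, C3, C10, C9, C8, with double bonds C6-C1 and C9-C10. C3 and C8 are its two methylene carbons, each bearing two hydrogens, and two ring atoms lie between them on either side. One hydrogen from each reacts: H3 on C3 and H8 on C8. Two bonds break, H3-C3 and C8-H8, and one forms, H3-H8, which gives dihydrogen `[H][H]`. New in `C[c:1]1[cH:8][cH:9][cH:10][cH:3][c:6]1C1CCCC1` is the arene ring over these six carbons, in which C3 and C8 each bear one hydrogen. On geometries from B3LYP-D3(BJ)/def2-SVP throughout: electronic energies in the gas phase, with barriers from the reactant at its lowest located minimum. -2.2 kcal/mol: by so much this step's barrier moves from B3LYP/def2-SVP, 47.2 kcal/mol, to B3LYP-D3(BJ)/def2-SVP, 45.0 kcal/mol. Of its class 100 steps are computed alike: for them that move has a median of -2.3 kcal/mol, and eight of ten lie between -2.5 kcal/mol and -1.9 kcal/mol: this step lies inside that span. The barrier at B3LYP/def2-SVP with the class's median added came within 0.4 kcal/mol of the barrier at B3LYP-D3(BJ)/def2-SVP in eight of ten or more of these steps: allow for as much on a next step of the class. For this step the sum of 47.2 kcal/mol and the median is 44.9 kcal/mol; the barrier at B3LYP-D3(BJ)/def2-SVP is 45.0 kcal/mol, 0.1 kcal/mol away, within the allowance; without the median the distance is 2.2 kcal/mol. The 100 steps counted include this step.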